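I look at `C[C:6](O)([NH:3][CH3:7])[CH3:5]`, and the forecaster's first thought would be a methyl group leaving with a hydrogen that is not its own. I check that against the drawing. C5 is a methyl carbon on C6. C6 also bears a hydroxyl group, a second methyl group and N3. N3 bears the methyl carbon C7, and H7 sits on C7. On the product side I see `C[C-:6](O)[NH+:3]=[CH2:7]` and methane, `[CH4:5]`. So C6-C5 breaks, C7-H7 breaks, and C5-H7 forms. The reacting atoms C5, C6, N3, C7 and H7 make a ring of five atoms at the transition state. That much I can commit to.

Now the forecast. The forecaster reasoned that two strong single bonds are given up and that only one strong bond to hydrogen comes back. It reasoned that the rest of the payback would be the partial double bonding of a charge-separated product. The forecaster thought that such a product is poorly stabilised without a surrounding medium. It expected the hydroxyl group and the methyl group on C6 to offer no real help. The products should therefore lie well above the reactant, in the forecaster's view. The forecaster argued that neither the leaving methyl group nor the hydrogen is activated (a mistake for the hydrogen, as the neighbouring amine nitrogen weakens the C7-H7 bond), and that the ring would force a bent hydrogen transfer. It expected a very high barrier on top of the uphill energy. Because the step is so uphill, the forecaster concluded that the transition state should be late. It expected the hydrogen to be past the middle of its transfer. The breaking C7-H7 bond should then be clearly stretched, and the forming C5-H7 contact was expected to be the shorter of the two.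

The RGD1 data set reports no path followed from this saddle point at a DFT level; it assigned the saddle point to this reaction with a trained classifier. The saddle point and the energies are the set's: electronic energies at B3LYP-D3/TZVP in the gas phase, each side as the set optimised it, each molecule on its own. Ours, at B3LYP-D3(BJ)/def2-SVP on the set's geometries, are the bond orders (Wiberg, IAO basis) and the IAO charges.

I take the geometry before the energies. For the forming bond, the optimised saddle point has C5-H7 measuring 1.47 Å at the transition state. The forecast of 1.35 Å for C5-H7 was 0.12 Å too short, which counts as a hit. Next the bond that gives up the hydrogen. I find C7-H7 measuring 1.35 Å. On that distance, the forecast of 1.45 Å for C7-H7 was 0.10 Å too long, which counts as a hit. Even so, the guess that C5-H7 would be the shorter of the two does not hold. The carbon-carbon separation completes the ring, with C6-C5 measuring 2.62 Å.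

Now the energies. The products come first, with a reaction energy that comes to 48.3 kcal/mol. For the way back, the calculation has a reverse barrier above the separate products that comes to 29.2 kcal/mol. The forward climb is a barrier above the reactant that comes to 77.5 kcal/mol. Here the blind forecast of 93.0 kcal/mol for the barrier was 15.5 kcal/mol too high.

How far has each bond come at the saddle point? I go bond by bond. C6-C5 has made 73% of its change in bond order at the transition state. For the two bonds to hydrogen, C5-H7 has made 45% of its change in bond order, and C7-H7 has made 45% of its change in bond order. The three forming and breaking bonds have made 54% of their change in bond order on average. As to where the saddle point stands between the two sides, the blind forecast that the transition state would be late does not hold: this is a central transition state.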